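`c1c([c:5](cc2c1n(CCNC(C)=O)c(OC)n2)[Cl:6])OC.C[S-:1]`

A: Two bonds are at stake, C5-S1 and C5-Cl6, in this reaction: `c1c([c:5](cc2c1n(CCNC(C)=O)c(OC)n2)[Cl:6])OC.C[S-:1]>>c1(nc2c(n1CCNC(=O)C)cc(OC)[c:5]([S:1]C)c2)OC.[Cl-:6]`.

B: What changes at C5?

A: C5-S1 forms and C5-Cl6 breaks. The sulfur of the methanethiolate, which carries the negative charge as drawn, ends up on C5, and chloride is the second product. The methoxy group on the neighbouring ring carbon and the side chain with its amide appear unchanged on both sides.

As drawn, the step is an attack by an anion at a halogen-bearing aromatic carbon.

B: How high is the barrier of this step? And does one saddle point carry one barrier, or several?

A: Let one convention stand for what comes: the measure is gas-phase electronic energy, from the separate molecules, except where stated. OrbMol v2 (a neural network potential) gave both geometries and energies. The attack of the methanethiolate on C5 faces a barrier that comes to 9.8 kcal/mol above the isolated molecules, in electronic energy. The path was followed from a single initial conformer.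

B: What happens to that number with another kind of energy?

A: The same saddle point shows a barrier that comes to 22.0 kcal/mol above the isolated molecules, in free energy (298 K and 1 atm, low modes after Grimme). In the treatment of low modes after Grimme, each vibration's entropy lies between that of a harmonic oscillator and that of a free rotor, the softer the vibration the closer to the rotor, while zero-point energy and enthalpy stay harmonic. Free energy in place of electronic energy lifts the barrier counted from the isolated molecules by 12.2 kcal/mol.

B: From where is the barrier counted? Two partners can be taken apart from each other, or as the pair bound in a minimum.

A: The calculation holds both counts. For the bound pair, the saddle point shows a barrier that comes to 39.8 kcal/mol above the partners' complex, in electronic energy. From the complex of both partners the electronic barrier is 30.0 kcal/mol higher than from the isolated molecules. Beside it stands a barrier that comes to 39.8 kcal/mol above the complex of the two partners, in free energy.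

B: And where does the step lead?

A: The step has a reaction energy that comes to -37.7 kcal/mol from one end of the path to the other, with the products still together as one complex (a count from the complex of the reactants, not from the isolated molecules), in electronic energy. The potential mimics ωB97M-V in def2-TZVPD. To match DFT on like steps, the energy of the saddle point was lowered by three tenths of a kcal/mol.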